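The question is which bonds change in `CC/[C:2]([C:1](=[OH+])[CH:6]=[CH2:9])=[CH:3]\F>>CC[C:2]1=[C:1](O)[CH+:6][CH2:9][C@H:3]1F`, and how high the barrier of that step stands. As drawn, from left to right, this step is a Nazarov cyclisation.

The bond to be made is C9-C3, a new carbon-carbon bond between the ends of two alkene arms. No bond breaks: C9-C6 drops to a single bond, and C2-C3 drops to a single bond. The carbon-oxygen bond at C1, drawn double in the reactant, is drawn single in the product.

The reactant is an open-chain cation. Its central carbon, C1, carries the protonated carbonyl oxygen, which is drawn with one hydrogen and the formal positive charge. C1 is bonded to two alkene carbons. One of them is C2, which is double-bonded to C3 and also bears an ethyl group. C3 bears a fluorine and one hydrogen, and the fluorine is drawn on the same side of that double bond as the ethyl group. The other is C6, which bears one hydrogen and is double-bonded to C9, a methylene end with no substituent. The two atoms that become bonded are thus C3, with its fluorine, and C9, with its two hydrogens.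

New in the product is a five-membered carbon ring of C1, C2, C3, C9 and C6, closed by C9-C3. C3 is now a ring carbon bearing fluorine and hydrogen, drawn as a defined stereocentre, and C9 is a ring methylene. C6 bears one hydrogen and the formal positive charge. C1 bears a hydroxyl group, and the ring double bond joins it to the ethyl-bearing carbon.

Barriers from the reactant at its lowest located minimum, in electronic energy, in the gas phase, on geometries optimised at B3LYP-D3(BJ)/def2-SVP. The barrier of this step: 17.6 kcal/mol at B3LYP-D3(BJ)/def2-SVP; 17.0 kcal/mol at B3LYP-D3(BJ)/def2-TZVP; the move, -0.6 kcal/mol. The class's own record, 133 steps computed alike: a median move of -0.4 kcal/mol, eight of ten from -1.4 kcal/mol to +0.2 kcal/mol: this step lies inside that span. The class's median move, -0.4 kcal/mol, is small: what counts on a next step of this class computed alike is the allowance: the barrier at B3LYP-D3(BJ)/def2-SVP with the median added came within 1.0 kcal/mol of the barrier at B3LYP-D3(BJ)/def2-TZVP in eight of ten or more of these steps. For this step the sum is 17.2 kcal/mol and the barrier at B3LYP-D3(BJ)/def2-TZVP 17.0 kcal/mol: 0.2 kcal/mol apart, within the allowance; with nothing added the two barriers lie 0.6 kcal/mol apart; this step is itself among the 133 steps counted.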